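The question is which bonds change in `COB(OC)[C@@H:1]1[CH:8]=[CH:3][CH2:2]1>>COB(OC)/[CH:1]=[CH:8]\[CH:3]=[CH2:2]`, and how high the barrier of this step is. In the reactant, a dimethoxyboryl group sits on C1, which also bears one hydrogen and is a stereocentre. Next to it in the ring stands C2, a methylene carbon with two hydrogens and no other group. C8 and C3 carry one hydrogen each and are joined by the double bond of the ring. These four carbons make up a four-membered ring, in which C1 is bonded to C8 and C2, and C3 is bonded to C8 and C2. As drawn, from left to right, this step is an electrocyclic ring opening of a cyclobutene.

The boron atom stands outside the ring, bonded to C1 and to two methoxy oxygens, and the boron-carbon bond and both methoxy groups are unchanged on the right-hand side. No atom enters or leaves, and the two structures are isomers. C1-C2, the single bond between the two saturated ring carbons, breaks. C1-C8 rises to a double bond. C3-C2 rises to a double bond. C8-C3 drops to a single bond.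

The product `[CH2:2]=[CH:3]/[CH:8]=[CH:1]\B(OC)OC` is an open chain of four carbons with no ring, running C1, C8, C3, C2. C1 now bears boron and one hydrogen on a double bond, drawn with boron and C3 cis across it, and it is no longer a stereocentre. C2 is now a methylene end of the chain.

Electronic energies in the gas phase, barriers from the reactant at its lowest located minimum; both levels on geometries from B3LYP-D3(BJ)/def2-SVP. Between B3LYP-D3(BJ)/def2-SVP and ωB97M-V/def2-TZVP this step's barrier moves by +2.9 kcal/mol: from 27.5 kcal/mol to 30.4 kcal/mol. Among the 208 steps of its class computed alike the median move is +3.4 kcal/mol; between +1.7 kcal/mol and +4.7 kcal/mol lie eight of ten: this step lies inside that span. For a next step of this class computed alike: add the class's median to the barrier at B3LYP-D3(BJ)/def2-SVP and allow for 1.7 kcal/mol: so near the sum came to the barrier at ωB97M-V/def2-TZVP in eight of ten or more of these steps. This step's own sum, 30.9 kcal/mol, misses its barrier at ωB97M-V/def2-TZVP by 0.5 kcal/mol: within the allowance.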